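`CC1C[C:9](C)(O)[C:1]1=O.[OH2:3]`

On the drawing, C1 is a ketone carbon in a four-membered ring, and its ring neighbour C9 carries a hydroxyl group and a methyl group: `CC1C[C:9](C)(O)[C:1]1=O.[OH2:3]>>CC(C[CH:9](C)O)[C:1](=O)[OH:3]`. Sorted by what happens to the bonds, this step stands with steps that start from two molecules, from a public data set, recomputed alike, in which likewise a carbon-hydrogen bond forms, a carbon-oxygen bond forms, a carbon-carbon bond breaks and a hydrogen-oxygen bond breaks. Membership goes by the changing bonds and by which of them share an atom, not by what else the molecules bear; the largest member has 10 non-hydrogen atoms.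

The ring compound `CC1C[C:9](C)(O)[C:1]1=O` is a cyclobutanone. From C9 its ring runs on to a methylene carbon, then to a carbon bearing one methyl group and one hydrogen, and back to C1. The four bonds at C9 go to the methyl group, the hydroxyl oxygen, the ring methylene carbon and C1, so C9 bears no hydrogen. C1 bears the ketone oxygen and two ring carbons. The other partner, `[OH2:3]`, is water, with O3 bearing H3 and one further hydrogen. C9-C1 breaks and O3-H3 breaks, while C1-O3 forms and C9-H3 forms. At the saddle point the reacting atoms C9, C1, O3 and H3 make a ring of four atoms. The product `C[CH:9](O)CC(C)[C:1](=O)[OH:3]` is an open chain: C1 is now the carbon of a carboxylic acid, with O3 as its new hydroxyl oxygen, and C9 is a secondary alcohol carbon bearing the former H3.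

Gas phase, electronic energies, barriers from the separated molecules; the geometries come from B3LYP-D3(BJ)/def2-SVP. 52.6 kcal/mol at B3LYP/def2-SVP, 49.0 kcal/mol at B3LYP-D3(BJ)/def2-SVP: this step's barrier moves by -3.6 kcal/mol between the two. Its class, 69 steps computed alike, has a median of -4.2 kcal/mol for that change, with eight of ten from -5.2 kcal/mol to -3.4 kcal/mol: this step lies inside that span. The barrier at B3LYP-D3(BJ)/def2-SVP of a next step computed alike is estimated by its barrier at B3LYP/def2-SVP with the class's median added, give or take 1.0 kcal/mol: in the class itself that held for eight of ten or more of the steps. If nothing is added, this step's barrier at B3LYP/def2-SVP is 3.6 kcal/mol off the one at B3LYP-D3(BJ)/def2-SVP; with the median added the sum reads 48.4 kcal/mol and misses by 0.6 kcal/mol: within the allowance. This step belongs to the 69 steps counted.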